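`CC(C)[N:9]=[N+:1]=[N-:5].C1[CH:8]=[CH:7]1`

Question: which bonds change when isopropyl azide meets cyclopropene, and how high is the barrier of that step?

The ring of atoms in which the bonds change has five members at the saddle point, N9, N1, N5, C7 and C8, in the reaction `CC(C)[N:9]=[N+:1]=[N-:5].C1[CH:8]=[CH:7]1>>CC(C)[N:9]1[N:1]=[N:5][C@@H:7]2C[C@H:8]12`. As drawn, from left to right, this step is a 1,3-dipolar cycloaddition of an azide to an alkene.

The azide `CC(C)[N:9]=[N+:1]=[N-:5]` is an open chain of three nitrogen atoms. N9 carries the isopropyl group through that group's central carbon and is doubly bonded to N1. N1 stands in the middle of the chain with a formal positive charge and is doubly bonded to N5, the terminal atom, which has a formal negative charge and carries no substituent. The alkene `[CH:7]1=[CH:8]C1` is a three-membered carbon ring. C7 and C8 are joined by its double bond, each of them bears one hydrogen, and both are bonded to the third ring atom, a methylene carbon.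

Two bonds form, and each joins an end of the nitrogen chain to a carbon of the double bond. N9-C8 forms at the substituted end of the chain. N5-C7 forms at the bare end. C8-C7 drops to a single bond, and N9-N1 drops to a single bond. N1-N5 is drawn as a double bond on both sides of the arrow, and the product as drawn carries no formal charges.

The product `CC(C)[N:9]1[N:1]=[N:5][C@@H:7]2C[C@@H:8]21` holds a new five-membered ring of three nitrogen atoms and two carbon atoms, fused along C7-C8 to the three-membered ring. N9 now bears the isopropyl group, N1 and C8. C7 and C8 each bear one nitrogen, one hydrogen and the methylene carbon, and both are drawn as stereocentres.

Both barriers count from the separated molecules, at B3LYP-D3(BJ)/def2-SVP, with geometries and harmonic frequencies of that level, as ideal gases at 298.15 K and 1 atm each; in this class two molecules meet at the saddle point. Added here are the changes in zero-point energy and thermal enthalpy and the entropy term, which is minus the temperature times the change in entropy. The barrier goes from 8.4 kcal/mol in electronic energy to 21.3 kcal/mol in free energy: by +12.9 kcal/mol. Two molecules become one unit at the saddle point, so free motion turns into vibration: the entropy term alone comes to +12.4 kcal/mol. 470 reactions of the class are counted: their median correction is +13.9 kcal/mol, and four of five run from +12.9 kcal/mol to +15.1 kcal/mol; here it lies at the lower end of that range. Adding 13.9 kcal/mol to the electronic barrier of each of these reactions gave the one in free energy to within 1.2 kcal/mol in at least four cases in five: the margin to keep. For this reaction the sum is 22.3 kcal/mol, the computed barrier 21.3 kcal/mol: a gap of 1.0 kcal/mol, inside the margin.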